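Step to work through: `COC(=O)[C:3]1=[CH:6][C@H:5]2[C:2](=O)[O:10][C@@H:7]1[CH:4]=[C:8]2C>>COC(=O)[c:3]1[cH:6][cH:5][c:8](C)[cH:4][cH:7]1.O=[C:2]=[O:10]`.

Bonds to make and break, by label: C5-C2 breaks and C7-O10 breaks, and the drawing shows no new bond between atoms that started apart. All the other changes happen between atoms that are joined already.

The reactant is `COC(=O)C1=C[C@H]2C(=O)O[C@@H]1C=C2C`, and the products are `COC(=O)c1ccc(C)cc1` and `O=C=O`. As drawn, from left to right, this step is a retro-Diels-Alder loss of carbon dioxide from the bicyclic adduct of a 2-pyrone and an alkyne.

Now the connectivity, read slowly. C5 and C7 are the two bridgeheads of the reactant, and each carries one hydrogen. Three bridges of two atoms each run between them. One is C6 and C3, drawn with a double bond between them, with C6 bonded to C5 and C3 bonded to C7. Another is C8 and C4, also drawn with a double bond, with C8 bonded to C5 and C4 bonded to C7. The third is the lactone bridge: C2 is the carbonyl carbon bonded to C5, and O10 is the ring oxygen bonded to C7. The six carbons C3, C6, C5, C8, C4 and C7 form a six-membered ring in the reactant, and the lactone bridge spans that ring from C5 to C7.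

Substituents, as drawn: C3 carries the methyl ester group, and C3 is the direct neighbour of C7, the bridgehead that holds O10. C8 carries a methyl group, and C8 is the direct neighbour of C5, the bridgehead that holds C2. C6 and C4 each carry one hydrogen. C2 has its own carbonyl oxygen.

What the two cuts do: the lactone bridge comes away whole, and C2, its carbonyl oxygen and O10 make up the carbon dioxide. O10-C2 rises to a double bond in that molecule. The six ring carbons stay joined and end up as a benzene ring. C5-C6, C5-C8, C3-C7 and C7-C4 are drawn single in the reactant and are ring bonds of the benzene ring in the product, and C6-C3 and C8-C4 are drawn double in the reactant and are ring bonds there too. The ester group on C3 and the methyl group on C8 stay in place and stand para to each other in the product.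

At B3LYP-D3(BJ)/def2-SVP in the gas phase: electronic energies, counted from the minimum at the reactant end of the path; a bond's progress is the share made of its change in Wiberg bond order between the path's two ends. 13.8 kcal/mol up to the saddle point, -50.9 kcal/mol from end to end of the path. The saddle point in numbers: C5-C2 1.75 Å (bond order 0.64) and C7-O10 1.92 Å (bond order 0.45). There the two breaking bonds have come 39% of their way on the mean; in its class, 372 steps computed alike, the median is 39% and eight of ten lie between 36% and 41%: this step lies inside that span. Halved at the median of their reaction energies, -53.4 kcal/mol, these steps show a median of 39% at the saddle points of the more downhill half and of 39% in the other half: within a point of each other: in this class the two halves do not part; this step is of the less downhill half. Three classes computed alike, in the order of their median reaction energies, each with that median and with the median of how far the bonds have come at its saddle points: this step's own class, 372 steps: -53.4 kcal/mol, 39%; 32 steps of the kind a cycloreversion of a primary ozonide to a carbonyl oxide and a carbonyl compound: -10.1 kcal/mol, 54%; 155 steps of the kind a 1,3-borotropic shift of an allylboron compound: +4.5 kcal/mol, 54%. Of every 100 steps of this step's class 0 have the bond in C5-C2's place further along at the saddle point, 83 the one in C7-O10's place, and in 17 the two are level or no call can be made; in this step C7-O10 is the further along. In this step's class the bonds have come within 3 points of the class's median in eight of ten or more of the steps: so much to allow for on a next step of the class.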